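Start with what sits on the reacting atoms. In `CCC[N:9](C)C`, N9 carries two methyl groups and a propyl chain and has no hydrogen on it. In `C[CH2:7][F:5]`, C7 is a methylene group with one methyl group and the fluorine F5 attached. As drawn, the step is `CCC[N:9](C)C.C[CH2:7][F:5]>>CCC[N+:9](C)(C)[CH2:7]C.[F-:5]`. The bond N9-C7 forms and the bond C7-F5 breaks, so C7 trades one partner for another. N9 then holds four carbon groups: the two methyl groups, the propyl chain and the new ethyl group. Two neutral molecules go in, and a cation and the anion `[F-]` come out. The step drawn here, read from left to right, is a Menshutkin reaction (an amine with an alkyl halide).

When a colleague asks how high the barrier is, which number do I give? How far apart do the kinds of energy put it, and how far apart do the levels? And where does the step end up?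

For what comes next, the level is ωB97M-V/def2-TZVP//B3LYP-D3(BJ)/ma-def2-SVP (with p functions on hydrogen) in a conductor-like polarizable continuum model of acetonitrile and the energies are given in electronic energy, unless something else is named; a barrier is counted from the separated molecules; the geometries were optimised in that medium too. The saddle point of this step stands at a 25.5 kcal/mol barrier in electronic energy above the separated molecules at ωB97M-V/def2-TZVP//B3LYP-D3(BJ)/ma-def2-SVP (with p functions on hydrogen) in a conductor-like polarizable continuum model of acetonitrile.

Now I go through the kinds of energy, one at a time. With zero-point energy included, the same saddle point stands at a 26.4 kcal/mol barrier in electronic energy with zero-point energy above the separated molecules at ωB97M-V/def2-TZVP//B3LYP-D3(BJ)/ma-def2-SVP (with p functions on hydrogen) in a conductor-like polarizable continuum model of acetonitrile. Next comes a 26.4 kcal/mol barrier in enthalpy above the separated molecules at ωB97M-V/def2-TZVP//B3LYP-D3(BJ)/ma-def2-SVP (with p functions on hydrogen) in a conductor-like polarizable continuum model of acetonitrile. The number I plan with is the free energy, and this step has a 37.7 kcal/mol barrier in free energy (harmonic, 1 atm) above the separated molecules at ωB97M-V/def2-TZVP//B3LYP-D3(BJ)/ma-def2-SVP (with p functions on hydrogen) in a conductor-like polarizable continuum model of acetonitrile. With the low modes handled differently, the figure becomes a 38.4 kcal/mol barrier in free energy (low modes after Grimme, 1 atm) above the separated molecules at ωB97M-V/def2-TZVP//B3LYP-D3(BJ)/ma-def2-SVP (with p functions on hydrogen) in a conductor-like polarizable continuum model of acetonitrile.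

The standard state tells us at what concentration, or at what gas pressure, each dissolved molecule is counted when its free energy is quoted. Changing that reference gives a 35.9 kcal/mol barrier in free energy (harmonic, 1 M) above the separated molecules at ωB97M-V/def2-TZVP//B3LYP-D3(BJ)/ma-def2-SVP (with p functions on hydrogen) in a conductor-like polarizable continuum model of acetonitrile. The matching low-mode figure is a 36.5 kcal/mol barrier in free energy (low modes after Grimme, 1 M) above the separated molecules at ωB97M-V/def2-TZVP//B3LYP-D3(BJ)/ma-def2-SVP (with p functions on hydrogen) in a conductor-like polarizable continuum model of acetonitrile.

What about the method used for the energy, with the atoms left where they are? Keeping the structures of the saddle point and of the minima on both sides as B3LYP-D3(BJ)/ma-def2-SVP (with p functions on hydrogen) gave them, the barrier in electronic energy above the separated molecules in a conductor-like polarizable continuum model of acetonitrile is 18.6 kcal/mol at B3LYP-D3(BJ)/ma-def2-SVP (with p functions on hydrogen), 25.2 kcal/mol at PBE0-D3(BJ)/def2-TZVP, 25.5 kcal/mol at ωB97X-D/def2-TZVP and 25.5 kcal/mol at ωB97M-V/def2-TZVP.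

Last comes the end of the path. The step shows a -7.7 kcal/mol reaction energy in electronic energy between the minima at the two ends of the path at B3LYP-D3(BJ)/ma-def2-SVP (with p functions on hydrogen) in a conductor-like polarizable continuum model of acetonitrile. The step has a 1.4 kcal/mol reaction energy in electronic energy between the minima at the two ends of the path at ωB97M-V/def2-TZVP//B3LYP-D3(BJ)/ma-def2-SVP (with p functions on hydrogen) in a conductor-like polarizable continuum model of acetonitrile. The def2-TZVP basis has no diffuse functions, and so puts the fluoride ion too high in energy. B3LYP-D3(BJ)/ma-def2-SVP has them, and is the better guide here: it gives this step an electronic reaction energy of -7.7 kcal/mol between the two ends of the path, which is downhill, not uphill.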